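On the board we have two molecules and the bonds they trade: `CO[C:5]([C:6](C)=[CH2:8])=[CH2:9].FC(F)C[CH:1]=[O:3]>>CO[C:5]1=[C:6](C)[CH2:8][C@@H:1](CC(F)F)[O:3][CH2:9]1`. C5 carries the methoxy group and C6 carries a methyl group, while C8 and C9 are bare methylene ends. C1 is the aldehyde carbon, and its chain runs through one methylene to a difluoromethyl group. As drawn, from left to right, this step is a hetero-Diels-Alder reaction of a diene with a heterodienophile. Reading the drawing, C8-C1 forms and C9-O3 forms. C1-O3 drops to a single bond, C8-C6 drops to a single bond, C5-C9 drops to a single bond, and C6-C5 rises to a double bond. The product ring, as drawn, holds six atoms.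

What would we guess from these structures alone? The forecaster reasoned that the methoxy group would feed electron density into the diene. It argued that the difluoromethyl group would pull density from the carbonyl and make C1 more electrophilic. The forecaster expected a barrier below that of a hydrocarbon case because of this match between the partners. It expected a cost all the same because a carbon-oxygen pi bond would be consumed with no catalyst. For the overall energy, the forecaster reasoned that two pi bonds would become two sigma bonds, one of them a strong carbon-oxygen bond. It expected less energy release than in an all-carbon case because it judged the carbonyl pi bond strong.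

Now we turn to the calculation, which locates an endo saddle point with a ring of six reacting atoms. We fix our convention: unless something else is named, barriers are counted from the separated molecules and given in electronic energy, in the gas phase, at ωB97M-V/def2-TZVP//B3LYP-D3(BJ)/def2-SVP. The saddle point stands at a 25.9 kcal/mol barrier at ωB97M-V/def2-TZVP//B3LYP-D3(BJ)/def2-SVP in the gas phase, in electronic energy, above the separated molecules. The blind forecast of 20.0 kcal/mol for the barrier in electronic energy above the separated molecules at ωB97M-V/def2-TZVP//B3LYP-D3(BJ)/def2-SVP in the gas phase proved 5.9 kcal/mol too low.

Let us walk through the kinds of energy. Zero-point energy brings us to a 27.5 kcal/mol barrier at ωB97M-V/def2-TZVP//B3LYP-D3(BJ)/def2-SVP in the gas phase, in electronic energy with zero-point energy, above the separated molecules. Enthalpy comes next, with a 26.8 kcal/mol barrier at ωB97M-V/def2-TZVP//B3LYP-D3(BJ)/def2-SVP in the gas phase, in enthalpy, above the separated molecules. The free energy of activation is the difference in free energy between the saddle point and the starting molecules. The harmonic treatment gives a 40.5 kcal/mol barrier at ωB97M-V/def2-TZVP//B3LYP-D3(BJ)/def2-SVP in the gas phase, in free energy (harmonic, 1 atm), above the separated molecules. Turning to the low modes, we write a 41.3 kcal/mol barrier at ωB97M-V/def2-TZVP//B3LYP-D3(BJ)/def2-SVP in the gas phase, in free energy (low modes after Grimme, 1 atm), above the separated molecules. The standard state comes next, with a 38.6 kcal/mol barrier at ωB97M-V/def2-TZVP//B3LYP-D3(BJ)/def2-SVP in the gas phase, in free energy (harmonic, 1 M), above the separated molecules. Combining the low-mode treatment with that standard state, we reach a 39.4 kcal/mol barrier at ωB97M-V/def2-TZVP//B3LYP-D3(BJ)/def2-SVP in the gas phase, in free energy (low modes after Grimme, 1 M), above the separated molecules.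

Now the level of theory. The barrier in electronic energy above the separated molecules in the gas phase, always with the saddle point and the minima on both sides as optimised at B3LYP-D3(BJ)/def2-SVP, comes to 19.9 kcal/mol at B3LYP-D3(BJ)/def2-SVP, 26.3 kcal/mol at B3LYP/6-31G(d), 23.0 kcal/mol at M06-2X/6-31G(d) and 25.9 kcal/mol at ωB97M-V/def2-TZVP. Taking the geometry's own level as reference, in electronic energy in the gas phase, the change from B3LYP-D3(BJ)/def2-SVP to B3LYP/6-31G(d)//B3LYP-D3(BJ)/def2-SVP raises the barrier, counted from the separated molecules, by 6.4 kcal/mol. Likewise, in electronic energy in the gas phase, the change from B3LYP-D3(BJ)/def2-SVP to M06-2X/6-31G(d)//B3LYP-D3(BJ)/def2-SVP raises the barrier, counted from the separated molecules, by 3.1 kcal/mol.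

Solvent comes last. For the polar medium, the barrier, counted from the separated molecules, rises by 1.1 kcal/mol on the way from the gas phase into a conductor-like polarizable continuum model of acetonitrile, at B3LYP-D3(BJ)/def2-SVP, in electronic energy. The second model gives a companion figure: the barrier, counted from the separated molecules, moves by 1.0 kcal/mol on the way from the gas phase into the SMD (solvation model based on density) continuum model of acetonitrile, at B3LYP-D3(BJ)/def2-SVP, in electronic energy: the two values count as about the same. Then we try the other medium: the barrier, counted from the separated molecules, moves by 0.6 kcal/mol on the way from the gas phase into a conductor-like polarizable continuum model of toluene, at B3LYP-D3(BJ)/def2-SVP, in electronic energy: the two values count as about the same. The barrier, counted from the separated molecules, moves by 0.4 kcal/mol on the way from the gas phase into the SMD (solvation model based on density) continuum model of toluene, at B3LYP-D3(BJ)/def2-SVP, in electronic energy: the two values count as about the same.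

Where does the step lead? The path closes with a -15.9 kcal/mol reaction energy at ωB97M-V/def2-TZVP//B3LYP-D3(BJ)/def2-SVP in the gas phase, in electronic energy, between the minima at the two ends of the path. We also find a -14.3 kcal/mol reaction energy at B3LYP-D3(BJ)/def2-SVP in the gas phase, in electronic energy, between the minima at the two ends of the path. We record a -26.2 kcal/mol reaction energy at ωB97M-V/def2-TZVP//B3LYP-D3(BJ)/def2-SVP in the gas phase, in electronic energy, between the separate, relaxed molecules of the two sides. The blind forecast of -21.0 kcal/mol for the reaction energy in electronic energy between the separate, relaxed molecules of the two sides at ωB97M-V/def2-TZVP//B3LYP-D3(BJ)/def2-SVP in the gas phase proved 5.2 kcal/mol too high.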